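Groups sit next to the reacting atoms of `CC[N+:4](=[CH2:9])[O-:3].C[C:2]#[C:8]Br>>CC[N:4]1[CH2:9][C:2](C)=[C:8](Br)[O:3]1`: an ethyl group on N4, two hydrogens on C9, a methyl group on C2 and a bromine atom on C8. The step drawn here, read from left to right, is a 1,3-dipolar cycloaddition of a nitrone to an alkyne.

Which molecule brings which atoms? The nitrone `CC[N+:4](=[CH2:9])[O-:3]` brings three, C9, N4 and O3, in a chain with C9 doubly bonded to N4 and O3 singly bonded to N4. N4 carries a formal positive charge and O3 a formal negative charge. The alkyne `C[C:2]#[C:8]Br` brings two, C2 and C8, joined by a triple bond.

Which end of the alkyne meets which end of the nitrone? The two alkyne carbons differ in what they carry, and the drawing settles the pairing. The methylene carbon C9 bonds to C2, the carbon with the methyl group. O3 bonds to C8, the carbon with the bromine atom.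

Which bonds change as drawn? Two bonds form, C9-C2 and O3-C8. C9-N4 drops to a single bond. C2-C8, a triple bond in the alkyne, is a double bond in the product.

What is new in the product? The molecule `CC[N:4]1[CH2:9][C:2](C)=[C:8](Br)[O:3]1` holds a ring of five atoms, closed by the two new bonds. C8 now bears the bromine atom and O3 on the ring's double bond, while C2 bears the methyl group and C9 across that double bond. N4 and O3 are both formally neutral.

The geometries come from B3LYP-D3(BJ)/def2-SVP; the barriers, electronic energies in the gas phase, count from the separated molecules. This step's barrier reads 10.2 kcal/mol at B3LYP-D3(BJ)/def2-SVP and 14.9 kcal/mol at ωB97M-V/def2-TZVP, a move by +4.7 kcal/mol. That move has a median of +4.8 kcal/mol in its class (194 steps computed alike) and runs from +3.5 kcal/mol to +5.6 kcal/mol in eight of ten: this step lies inside that span. The barrier at B3LYP-D3(BJ)/def2-SVP with the class's median added came within 1.3 kcal/mol of the barrier at ωB97M-V/def2-TZVP in eight of ten or more of these steps: allow for as much on a next step of the class. Held against this step: the sum, 15.0 kcal/mol, lies 0.1 kcal/mol from the barrier at ωB97M-V/def2-TZVP, 14.9 kcal/mol: inside the allowance.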